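`[CoH:6]<-1(<-[P:4](c2ccccc2)(c2ccccc2)c2ccccc2)(<-[C-]#[O+])(<-[CH:3](c2csc(c2)CN[C@H]2[C@@H]([C@@H]3C[C@H](C2)C3(C)C)C)=[CH2:5]1)<-[C-:1]#[O+]`

The organic partner is a thiophene that carries a vinyl group, C3-C5, and an aminomethyl arm ending in a pinane-type ring system; its vinyl group sits side-on on cobalt Co6, which also carries the hydride H6, in this cobalt hydride alkene complex: `[CoH:6]<-1(<-[P:4](c2ccccc2)(c2ccccc2)c2ccccc2)(<-[C-]#[O+])(<-[CH:3](c2csc(c2)CN[C@H]2[C@@H]([C@@H]3C[C@H](C2)C3(C)C)C)=[CH2:5]1)<-[C-:1]#[O+]>>[Co:6](<-[P:4](c1ccccc1)(c1ccccc1)c1ccccc1)(<-[C-:1]#[O+])(<-[C-]#[O+])[C@H:3]([CH3:5])c1cc(sc1)CN[C@H]1[C@@H]([C@H]2C(C)(C)[C@H](C2)C1)C`. As drawn, the step is an insertion of an alkene into a cobalt-hydrogen bond that gives the branched alkyl. C5-H6 forms while Co6-H6 and Co6-C5 turn into an agostic contact. In the starting complex Co6 bears triphenylphosphine and two carbon monoxide ligands. The alkene starts lined up with the bond from Co6 to H6. At the start P4 stands opposite H6 on Co6, and at the end it still stands opposite H6. Both energies and geometries come from a neural network potential named OrbMol v2; OrbMol v2 imitates ωB97M-V/def2-TZVPD, and a small network trained at that level on similar steps corrected both geometries and energies. All three points were treated with paired spins, as a singlet.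

The forecaster had the structures, the type of step, the method and a remark on the start, but no number. The forecaster began with the phosphine opposite the hydride, a strong donor that, it reasoned, weakened the bond from Co6 to H6 and made H6 readier to migrate. It judged that the carbonyl ligands drew density away, kept the metal electrophilic and polarised the alkene, and that an alkene already aligned with the metal-hydrogen bond needed little reorganisation, which pointed to a low barrier through a tight saddle point. It noted that H6 was bound for the terminal carbon C5 while the metal stayed on C3, and it reasoned that the lost conjugation between ring and alkene and a crowded secondary alkyl beside the triphenylphosphine raised both barrier and end energy a little. The distant amine and its bicyclic framework, it judged, mattered little. It expected an electron-poor product whose vacant site was partly filled by an agostic contact from the new methyl group or by the ring, which won back some energy. Weighing the new carbon-hydrogen bond against the lost metal-hydrogen bond and the lost hold on the alkene, the forecaster expected a step slightly uphill and almost thermoneutral. For the saddle point it reasoned that a step this balanced kept H6 near the metal, with the bond from Co6 to H6 stretched modestly and the bond from C5 to H6 still far from formed.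

The scale is gas-phase electronic energy, from the starting form. The calculation placed a saddle point 1.5 kcal/mol above the start. The barrier belongs to a single starting conformer. Set against this, the guess for the barrier, 8.0 kcal/mol, lay 6.5 kcal/mol too high. The same saddle point leaves 5.7 kcal/mol for the reverse step. The end lies 4.2 kcal/mol below the start. On end minus start the forecaster gave 2.0 kcal/mol, which is 6.2 kcal/mol too high.

Around the moving hydrogen, C5-H6 is 1.65 Å at the top and 1.23 Å at the finish. For C5-H6 at the transition state the guess, 1.65 Å, equals what was computed. Co6-H6 is 1.47 Å at the outset, 1.49 Å at the top and 1.62 Å at the finish. The guess for Co6-H6 at the transition state, 1.55 Å, turned out 0.06 Å too long. Co6-C5 goes from 2.20 Å through 2.12 Å at the top to 2.13 Å. The former alkene follows along: C3-C5 moves from 1.36 Å at the outset to 1.40 Å at the top and to 1.46 Å at the finish. The remaining contacts of the cobalt complete the picture: at the top Co6-C3 is 2.11 Å, at the finish 2.00 Å, and Co6-P4 goes from 2.21 Å at the outset to 2.19 Å at the top and to 2.16 Å at the finish. Co6-C1 stands at 1.78 Å at the top, against 1.75 Å at the outset and 1.82 Å at the finish. At the end H6 and C5 are held by Co6 in an agostic contact, which the drawing omits.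

A few cautions remain. One barrier of the step, forward or back, lies near the method's error. Zero-point energy is left out of the electronic energies, and a hydrogen moves in this step. One arrangement of the ligands was computed, and no other reactive group of the molecule was tested.

The calculation did not choose which carbon ends on cobalt; the drawing set it.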